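How high is the wall between this small ring and the open chain it can turn into? The step on the page is `CO[C:4]1=[N:3][C@H:2](c2ccc([N+](=O)[O-])cc2)[CH2:9]1>>CO[C:4](/[N:3]=[CH:2]/c1ccc([N+](=O)[O-])cc1)=[CH2:9]`. The step drawn here, read from left to right, is a four-electron ring opening of a 1-azetine.

Start with the left-hand structure. Its ring has four atoms: C2, N3, C4 and C9. C4 carries a methoxy group and is double-bonded to N3. C2 carries a hydrogen and a phenyl ring with a nitro group at the para position. C9 is a plain methylene between C2 and C4. On the right the four-membered ring is gone: the nitro-bearing aryl group now sits on a carbon double-bonded to nitrogen, and the carbon with the methoxy group carries a methylene end.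

The bookkeeping is short. C9-C2 breaks. C9-C4 rises to a double bond. N3-C2 rises to a double bond. C4-N3 drops to a single bond. So one bond is lost outright, and the other three only change order.

That leaves plain questions for anyone planning around this ring. How far must C9-C2 stretch before the ring gives? Does the double-bond shuffle keep pace with that stretch? Which end of the breaking bond takes on electrons, C9 or C2? And where does the step finish?

Begin with the length. The optimised ring has C9-C2 measuring 1.57 Å at the reactant end of the path. Along the path the structure then reaches C9-C2 measuring 2.17 Å at the transition state. By bond order is meant the Wiberg bond order in the IAO basis, by charge the IAO charge, at B3LYP-D3(BJ)/def2-SVP. The same geometry has C9-C2 with a bond order of 0.53 at the transition state, and C9-C2 has made 49% of its change in bond order. The three bonds that change order show C9-C4 with a bond order of 1.25, N3-C2 with a bond order of 1.26 and C4-N3 with a bond order of 1.48. Where does that put the structure between ring and chain? The saddle point is central. Is there a stop on the way, some intermediate to catch? The path has a single stage.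

Now the electrons. The ring starts with -0.29 e on C9 at the reactant end of the path, and the path then brings -0.38 e on C9 at the transition state. For the carbon with the aryl group, the same two points carry 0.02 e on C2 at the reactant end of the path and 0.05 e on C2 at the transition state.

Last comes the cost. Energies are given in free energy (low modes after Grimme, 1 atm) at ωB97M-V/def2-TZVP//B3LYP-D3(BJ)/def2-SVP in the gas phase, unless something else is named, and a barrier is counted from the minimum at the reactant end of the path. The ring opening faces a barrier in free energy (low modes after Grimme, 1 atm) above the minimum at the reactant end of the path at ωB97M-V/def2-TZVP//B3LYP-D3(BJ)/def2-SVP in the gas phase that comes to 33.4 kcal/mol. The step ends with a 4.8 kcal/mol reaction energy in free energy (low modes after Grimme, 1 atm) between the minima at the two ends of the path at ωB97M-V/def2-TZVP//B3LYP-D3(BJ)/def2-SVP in the gas phase.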